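Two new bonds have to be made in `COC(=O)[N-:4][N+:5](C)=[CH2:2].Fc1cc(F)cc([C:8]#[CH:9])c1>>COC(=O)[N:4]1[N:5](C)[CH2:2][CH:9]=[C:8]1c1cc(F)cc(F)c1`: C2-C9 and N4-C8. Nothing breaks outright, yet C2-N5 drops to a single bond and C9-C8 drops to a double bond. N4 carries the methoxycarbonyl group and a formal negative charge, N5 a methyl group and a formal positive charge; C8 carries the difluorophenyl ring and C9 its hydrogen. The product holds a five-membered ring. As drawn, from left to right, this step is a 1,3-dipolar cycloaddition of an azomethine imine to an alkyne.

A sceptic wants the terms settled before any figure. What does it cost to reach the saddle point between these structures? Cost in which kind of energy, and counted from where? One saddle point can carry several correct figures, and each has to be asked for by name. Unless the sentence names something else, read every energy as electronic energy at ωB97M-V/def2-TZVP on geometries from B3LYP-D3(BJ)/def2-SVP in the gas phase and every barrier as measured from the separated molecules.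

On those terms the starting figure is a 5.8 kcal/mol barrier at ωB97M-V/def2-TZVP//B3LYP-D3(BJ)/def2-SVP in the gas phase, in electronic energy, above the separated molecules. What has to be added for the vibrational ground state? Counting zero-point motion, the calculation arrives at a 6.5 kcal/mol barrier at ωB97M-V/def2-TZVP//B3LYP-D3(BJ)/def2-SVP in the gas phase, in electronic energy with zero-point energy, above the separated molecules. And what of the thermal terms in the enthalpy? Here the saddle point stands at a 6.3 kcal/mol barrier at ωB97M-V/def2-TZVP//B3LYP-D3(BJ)/def2-SVP in the gas phase, in enthalpy, above the separated molecules. The quantity that enters a rate constant is the height of the saddle point once thermal motion and disorder at a given temperature are both weighed in. How high is the saddle point on that scale? Its computed value is an 18.9 kcal/mol barrier at ωB97M-V/def2-TZVP//B3LYP-D3(BJ)/def2-SVP in the gas phase, in free energy (harmonic, 1 atm), above the separated molecules. What happens when the low modes get their own treatment? That treatment yields a 20.2 kcal/mol barrier at ωB97M-V/def2-TZVP//B3LYP-D3(BJ)/def2-SVP in the gas phase, in free energy (low modes after Grimme, 1 atm), above the separated molecules. And what has to be known about the standard state? A change of standard state brings a 17.0 kcal/mol barrier at ωB97M-V/def2-TZVP//B3LYP-D3(BJ)/def2-SVP in the gas phase, in free energy (harmonic, 1 M), above the separated molecules. Both choices applied at once give an 18.4 kcal/mol barrier at ωB97M-V/def2-TZVP//B3LYP-D3(BJ)/def2-SVP in the gas phase, in free energy (low modes after Grimme, 1 M), above the separated molecules.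

Every one of these figures starts from the separated molecules. Is that zero the one to trust? The reactant end of the path is a minimum of its own, the complex of the two partners. From that complex, the electronic figure is a 13.6 kcal/mol barrier at ωB97M-V/def2-TZVP//B3LYP-D3(BJ)/def2-SVP in the gas phase, in electronic energy, above the complex of the two partners. The free-energy count from the same minimum comes to a 15.2 kcal/mol barrier at ωB97M-V/def2-TZVP//B3LYP-D3(BJ)/def2-SVP in the gas phase, in free energy (harmonic, 1 atm), above the complex of the two partners. Its counterpart for the other standard state is a 15.2 kcal/mol barrier at ωB97M-V/def2-TZVP//B3LYP-D3(BJ)/def2-SVP in the gas phase, in free energy (harmonic, 1 M), above the complex of the two partners. How far apart do the two zeros lie? Counted from the complex of the two partners the barrier in electronic energy at B3LYP-D3(BJ)/def2-SVP in the gas phase is 11.2 kcal/mol higher than counted from the separated molecules. Keep basis-set superposition in mind: with a double-zeta basis, partners that sit close use each other's basis functions, so the complex and the saddle point both come out a few kcal/mol too low relative to the separated molecules.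

Where does the step lead once the ring has closed? The step has a reaction energy of -55.1 kcal/mol at B3LYP-D3(BJ)/def2-SVP in the gas phase, in electronic energy, between the minima at the two ends of the path. The path ends with a reaction energy of -57.7 kcal/mol at ωB97M-V/def2-TZVP//B3LYP-D3(BJ)/def2-SVP in the gas phase, in electronic energy, between the minima at the two ends of the path.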